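Student: What sits at the reacting atoms of this step, and which bonds does the drawing change?

Tutor: In `Brc1ccc(/[N:1]=[CH:5]/[O:6][c:9]2ccccc2)cc1>>Brc1ccc([N:1]([CH:5]=[O:6])[c:9]2ccccc2)cc1`, N1 carries a para-bromophenyl ring, C5 carries one hydrogen, and C9 is the ring carbon of a plain phenyl group attached to O6. As drawn, from left to right, this step is a Chapman rearrangement. The molecule on the left has its two aryl rings at the ends of a chain: the para-bromophenyl ring stands on N1, a double bond joins N1 to C5, a single bond joins C5 to O6, and a single bond joins O6 to C9. N1 has two neighbours in this molecule, C5 and a ring carbon of the para-bromophenyl group, and O6 has two, C5 and C9. The molecule on the right is a formamide. Its N1 has three neighbours: the para-bromophenyl ring, the phenyl group through C9, and C5, which is now the carbon of a formyl group with O6 as its oxygen. Both aryl rings stand on one nitrogen on this side. The two molecules are isomers, and each is neutral as drawn. Read from left to right, C9-O6 breaks and C9-N1 forms as a new bond: C9 passes from O6 to N1. O6-C5 rises to a double bond, and C5-N1 drops to a single bond. O6 ends up bound to C5 alone.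

Only the level of the energy changes: the geometries are those of B3LYP-D3(BJ)/def2-SVP; by reaction energy is meant the difference between the reactant and the product, each at its lowest located minimum; the comparison is of electronic energies in the gas phase. This step's reaction energy is -17.7 kcal/mol at B3LYP-D3(BJ)/def2-SVP and -17.5 kcal/mol at B3LYP-D3(BJ)/def2-TZVP: the reaction energy shifts by +0.2 kcal/mol. Among the 151 steps counted for this class, the shift has its median at +1.0 kcal/mol; +0.2 kcal/mol to +1.6 kcal/mol holds eight of ten; this step is among those counted and lies at the lower end of that span. For a further step of this class, the estimate of the reaction energy at B3LYP-D3(BJ)/def2-TZVP is the value at B3LYP-D3(BJ)/def2-SVP plus 1.0 kcal/mol, allowing 0.8 kcal/mol, as far as that span reaches from the median; the margin is on the shift between the two levels alone, not on how accurate either level is. Worked on this step, -17.7 kcal/mol plus 1.0 kcal/mol makes -16.7 kcal/mol; the value computed at B3LYP-D3(BJ)/def2-TZVP is -17.5 kcal/mol; 0.8 kcal/mol apart, inside the margin.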